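As drawn, `C/[N+:5]([CH2-:7])=[CH:9]\[C:2](C)=O.c1cncc([C:4]#[CH:6])c1>>C[N:5]1[CH2:7][CH:6]=[C:4](c2cccnc2)[C@@H:9]1[C:2](C)=O` places an acetyl group on C9, with its carbonyl carbon C2 bonded directly to C9, and a pyridine ring on C4, while C7 is a methylene end and C6 carries one hydrogen. The step drawn here, read from left to right, is a 1,3-dipolar cycloaddition of an azomethine ylide to an alkyne. The azomethine ylide `[CH2-:7]/[N+:5](C)=[CH:9]/[C:2](C)=O` is an open chain of C7, N5 and C9. In it N5 bears a formal positive charge and a methyl group, C7 bears a formal negative charge and two hydrogens, and C9 bears one hydrogen besides the acetyl group. The nitrogen-carbon double bond of this chain ends at C9, and a single bond joins N5 to C7. The alkyne `[CH:6]#[C:4]c1cccnc1` is terminal, with a triple bond between C4 and C6. The product `C[C:2](=O)[C@H:9]1[C:4](c2cccnc2)=[CH:6][CH2:7][N:5]1C` carries no formal charge. It is a five-membered ring of one nitrogen and four carbons. Two new bonds appear on the product side: C9-C4 forms between the acetyl-bearing carbon of the ylide and the pyridine-bearing carbon of the alkyne, and C7-C6 forms between the methylene end and the hydrogen-bearing carbon of the alkyne. No link between two atoms is gone. The triple bond C4-C6 is a double bond in the product, and the nitrogen-carbon double bond of the ylide is a single bond there. In the product C9 is a stereocentre, bonded to hydrogen, C2, N5 and C4, and is drawn with one configuration. Each reaction energy is taken between the separate, relaxed molecules of the two sides; the energies are electronic, in the gas phase; both levels are run on one set of geometries, from B3LYP-D3(BJ)/def2-SVP. At B3LYP/def2-SVP this step's reaction energy is -63.0 kcal/mol; at B3LYP-D3(BJ)/def2-SVP it is -72.4 kcal/mol; that is a shift of -9.4 kcal/mol. Among the 482 steps counted for this class, the median shift is -7.4 kcal/mol and eight of ten fall between -9.2 kcal/mol and -6.0 kcal/mol; this step is among those counted and lies under that span. For a further step in this class, its reaction energy at B3LYP/def2-SVP less 7.4 kcal/mol stands for the one at B3LYP-D3(BJ)/def2-SVP, with a margin of 1.8 kcal/mol, that span's farthest reach from its median; the margin is on the shift between the two levels alone, not on how accurate either level is. On this step: -63.0 kcal/mol less 7.4 kcal/mol gives -70.4 kcal/mol; at B3LYP-D3(BJ)/def2-SVP the calculation gives -72.4 kcal/mol, 2.0 kcal/mol away, outside the margin.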